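`C[C:1](=[CH2:9])[C:8](F)=[CH2:5].Brc1ccc(C[CH:3]=[O:2])cc1`

Notes to self, starting from the drawing. The diene has a methyl group on C1 and a fluorine on C8, with methylene ends at C9 (on C1) and C5 (on C8). The aldehyde carbon C3 has one hydrogen and a benzyl group with bromine at the para position, and O2 is its carbonyl oxygen. The whole step as drawn: `C[C:1](=[CH2:9])[C:8](F)=[CH2:5].Brc1ccc(C[CH:3]=[O:2])cc1>>C[C:1]1=[C:8](F)[CH2:5][C@H:3](Cc2ccc(Br)cc2)[O:2][CH2:9]1`. C5-C3 forms and C9-O2 forms, which closes a ring of six atoms. C1-C8 rises to a double bond, while C5-C8, C1-C9 and C3-O2 each drop to a single bond. The step drawn here, read from left to right, is a hetero-Diels-Alder reaction of a diene with a heterodienophile.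

From the structures the forecaster reasoned that the aldehyde carbonyl is a weak dienophile. The forecaster judged that the diene is not strongly activated by its methyl and fluorine. It expected a barrier above that of an all-carbon case because the carbonyl pi bond should be relatively strong and the new carbon-oxygen bond should gain less than a carbon-carbon bond would. For the overall energy the forecaster reasoned that two pi bonds are traded for two sigma bonds. It expected the strength of the carbonyl pi bond to offset part of that gain. It thought a fluorine on a vinylic carbon would be a stabilising feature. It expected a clearly exothermic step.

Unless something else is named, an energy here is an electronic energy at ωB97M-V/def2-TZVP on geometries from B3LYP-D3(BJ)/def2-SVP in the gas phase and a barrier is counted from the separated molecules. The transition state computed for this step is the exo one. The calculation finds a barrier of 23.3 kcal/mol above the separated molecules, in electronic energy at ωB97M-V/def2-TZVP//B3LYP-D3(BJ)/def2-SVP in the gas phase. The blind forecast of 27.0 kcal/mol for the barrier in electronic energy above the separated molecules at ωB97M-V/def2-TZVP//B3LYP-D3(BJ)/def2-SVP in the gas phase came out 3.7 kcal/mol too high.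

The two partners also form a complex at the reactant end of the path, and that gives a second starting point. From that minimum the climb is a barrier of 28.2 kcal/mol above the complex of the two partners, in electronic energy at ωB97M-V/def2-TZVP//B3LYP-D3(BJ)/def2-SVP in the gas phase. The distance between the two zeros can also be read at the geometry's own level: counted from the complex of the two partners the barrier in electronic energy at B3LYP-D3(BJ)/def2-SVP in the gas phase is 7.5 kcal/mol higher than counted from the separated molecules. The depth of the complex is no sharp number here: in a double-zeta basis close partners borrow each other's basis functions, and that lowers both the complex and the transition state by a few kcal/mol against the separated molecules.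

Next comes the method, with the structures kept fixed. One set of structures, the saddle point and the minima on both sides as optimised at B3LYP-D3(BJ)/def2-SVP, gives a barrier in electronic energy above the separated molecules in the gas phase of 17.1 kcal/mol at B3LYP-D3(BJ)/def2-SVP, 24.1 kcal/mol at M06-2X/def2-TZVP, 23.8 kcal/mol at ωB97X-D/def2-TZVP and 23.3 kcal/mol at ωB97M-V/def2-TZVP. Taking the shifts one at a time, with B3LYP-D3(BJ)/def2-SVP as the reference, M06-2X/def2-TZVP//B3LYP-D3(BJ)/def2-SVP gives a barrier, counted from the separated molecules, that is 7.0 kcal/mol higher, in electronic energy in the gas phase. Likewise, with B3LYP-D3(BJ)/def2-SVP as the reference, ωB97X-D/def2-TZVP//B3LYP-D3(BJ)/def2-SVP gives a barrier, counted from the separated molecules, that is 6.7 kcal/mol higher, in electronic energy in the gas phase.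

Continuum media come last. At B3LYP-D3(BJ)/def2-SVP, in electronic energy, a conductor-like polarizable continuum model of toluene in place of the gas phase raises the barrier, counted from the separated molecules, by 1.5 kcal/mol, and at B3LYP-D3(BJ)/def2-SVP, in electronic energy, the SMD (solvation model based on density) continuum model of toluene in place of the gas phase raises the barrier, counted from the separated molecules, by 1.2 kcal/mol. Moving to the other solvent, at B3LYP-D3(BJ)/def2-SVP, in electronic energy, a conductor-like polarizable continuum model of acetonitrile in place of the gas phase raises the barrier, counted from the separated molecules, by 2.8 kcal/mol, and at B3LYP-D3(BJ)/def2-SVP, in electronic energy, the SMD (solvation model based on density) continuum model of acetonitrile in place of the gas phase raises the barrier, counted from the separated molecules, by 2.4 kcal/mol.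

Now to where the step leads. Ring closure brings a reaction energy that comes to -24.6 kcal/mol between the minima at the two ends of the path, in electronic energy at ωB97M-V/def2-TZVP//B3LYP-D3(BJ)/def2-SVP in the gas phase. The geometry's own level gives a reaction energy that comes to -22.3 kcal/mol between the minima at the two ends of the path, in electronic energy at B3LYP-D3(BJ)/def2-SVP in the gas phase. Relaxed apart, the two sides give a reaction energy that comes to -29.5 kcal/mol between the separate, relaxed molecules of the two sides, in electronic energy at ωB97M-V/def2-TZVP//B3LYP-D3(BJ)/def2-SVP in the gas phase. The blind forecast of -17.0 kcal/mol for the reaction energy in electronic energy between the separate, relaxed molecules of the two sides at ωB97M-V/def2-TZVP//B3LYP-D3(BJ)/def2-SVP in the gas phase came out 12.5 kcal/mol too high.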